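The question is how high the barrier of the step `O=[c:9]1[o:5][c:4](-c2cccc(-c3ccccc3F)c2)[n:1][s:6]1>>O=[C:9]=[O:5].Fc1ccccc1-c1cccc([C:4]#[N+:1][S-:6])c1` stands and what its transition state looks like. The forecaster could see the structures, the bonds that change, the level and the medium; it could see no number of the calculation.

As drawn, from left to right, this step is a loss of carbon dioxide from a 1,3,4-oxathiazol-2-one to a nitrile sulfide.

The ring of the reactant `O=[c:9]1[o:5][c:4](-c2cccc(-c3ccccc3F)c2)[n:1][s:6]1` has five atoms: C9, O5, C4, N1 and S6. C9 carries the carbonyl oxygen outside the ring, and C4 carries the biaryl group. Two ring bonds break, C4-O5 and S6-C9. C9 and O5 leave as `O=C=O`, while C4, N1 and S6 stay on the biaryl group in `Fc1ccccc1-c1cccc([C:4]#[N+:1][S-:6])c1`. In that product C4 and N1 are joined by a triple bond, N1 has a formal positive charge and S6 a formal negative one.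

The forecaster reasoned that S6-C9 was long and weak. It reasoned that the sulfur lone pairs were poorly matched to the ring carbon orbitals. It expected S6-C9 to be stretched a long way at the transition state. The forecaster thought that C4-O5 was a short bond in conjugation with the nitrogen and the aryl group. That bond should be only moderately lengthened at the transition state. The forecaster argued that the aryl group on C4 would slightly lower the barrier through conjugation with the developing nitrile. The barrier should be of the order found for thermal ring fragmentations that need strong heating. The forecaster reasoned that the breaking of two bonds would be balanced against the partial formation of the carbon-nitrogen triple bond and the carbon dioxide pi system. It concluded that the transition state would be central.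

Now the energies. Unless something else is named, an energy here is an electronic energy at ωB97M-V/def2-TZVP on geometries from B3LYP-D3(BJ)/def2-SVP in the gas phase, and a barrier is counted from the reactant at its lowest located minimum. Between the two sides of the step the calculation gives a reaction energy of 22.0 kcal/mol in electronic energy between the separate, relaxed molecules of the two sides at ωB97M-V/def2-TZVP//B3LYP-D3(BJ)/def2-SVP in the gas phase. The climb from the reactant to the saddle point comes out as a 41.1 kcal/mol barrier in electronic energy above the reactant at its lowest located minimum at ωB97M-V/def2-TZVP//B3LYP-D3(BJ)/def2-SVP in the gas phase. The blind forecast of 33.0 kcal/mol for the barrier in electronic energy above the reactant at its lowest located minimum at ωB97M-V/def2-TZVP//B3LYP-D3(BJ)/def2-SVP in the gas phase came out 8.1 kcal/mol too low.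

The geometry comes next, starting with the carbon-oxygen bond in the ring. The optimised structures have C4-O5 measuring 1.37 Å at the reactant end of the path and C4-O5 measuring 2.05 Å at the transition state. The forecast of 1.75 Å for C4-O5 came out 0.30 Å too short.

The sulfur-carbon bond is the second of the pair, with S6-C9 measuring 1.79 Å at the reactant end of the path and S6-C9 measuring 2.19 Å at the transition state. The forecast of 2.40 Å for S6-C9 came out 0.21 Å too long.

Bonding and charge complete the structure. Charges are IAO charges and bond orders are Wiberg bond orders in the IAO basis, at B3LYP-D3(BJ)/def2-SVP. The saddle point has C4-O5 with a bond order of 0.27 at the transition state and S6-C9 with a bond order of 0.53. The same structure has C4-N1 with a bond order of 2.23 and C9-O5 with a bond order of 1.54. The departing ring oxygen has -0.30 e on O5 at the reactant end of the path and -0.44 e on O5 at the transition state. The carbonyl carbon has 0.37 e on C9 at the reactant end of the path and 0.51 e on C9 at the transition state. Sulfur has 0.35 e on S6 at the reactant end of the path and 0.11 e on S6 at the transition state. The ring carbon bearing the biaryl group has 0.32 e on C4 at the reactant end of the path and 0.30 e on C4 at the transition state.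

What remains is the motion through the saddle point, which has a single imaginary frequency of 405i cm-1. Of the stretching of the two breaking bonds in the imaginary mode, C4-O5 makes up 60%. Of the stretching of the two breaking bonds in the imaginary mode, S6-C9 makes up 40%. Along the path the bonds change in one stage, and along the path C4-O5 changes before S6-C9. C4-O5 stands at 74% of its change in bond order at the transition state, and S6-C9 stands at 49% of its change in bond order. On average the two breaking bonds stand at 62% of their change in bond order. On the place of the saddle point along the path, the blind forecast that the transition state would be central does not hold: the saddle point is late.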